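`C[C:6]1=[C:1](c2cccc(Cl)c2)[C@H:4]2CC[C@@H:3]1[C:9]2=[O:7]`

Notes on a bridged ketone. The carbonyl carbon C9, double-bonded to O7, is a one-atom bridge, and its two neighbours are the bridgehead carbons C3 and C4. Each bridgehead carries one hydrogen. A chain of two methylene groups links them. C3 is bonded to C6, which bears the methyl group. C4 is bonded to C1, which bears a phenyl ring with chlorine in the meta position. C1 and C6 are joined by a double bond. So both substituents of the double bond stand one atom away from the bridgeheads, and neither stands on C9. The step as drawn: `C[C:6]1=[C:1](c2cccc(Cl)c2)[C@H:4]2CC[C@@H:3]1[C:9]2=[O:7]>>C[C:6]1=[CH:3]CC[CH:4]=[C:1]1c1cccc(Cl)c1.[C-:9]#[O+:7]`. As drawn, from left to right, this step is a cheletropic loss of carbon monoxide from a cyclic ketone to a diene.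

Reading the two sides against each other, C4-C9 and C3-C9 break, so two bonds go and the bridge leaves as carbon monoxide. C4-C1 rises to a double bond, C6-C3 rises to a double bond, and C1-C6 drops to a single bond. C9-O7 rises to a triple bond. What remains is a six-membered ring with two double bonds, with the methyl group and the aryl ring on neighbouring carbons.

The saddle point and the minima on both sides were optimised at B3LYP-D3(BJ)/def2-SVP, and each other level here is a single point on those geometries. How high is the saddle point above the ketone at that level? What does each single point do to the barrier, and in which direction? What is the reaction energy at each level?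

Barriers are counted from the reactant at its lowest located minimum; unless something else is named they are given in electronic energy, in the gas phase, at B3LYP-D3(BJ)/def2-SVP. Shifts come ahead of the barriers, starting with one single point on its own. Set against B3LYP-D3(BJ)/def2-SVP, B3LYP/6-31G(d)//B3LYP-D3(BJ)/def2-SVP moves the barrier, counted from the reactant at its lowest located minimum, by 0.3 kcal/mol, which counts as about the same, both in electronic energy in the gas phase. Next come two single points that share a functional and differ in basis set. Set against B3LYP-D3(BJ)/def2-SVP, M06-2X/6-311+G(d,p)//B3LYP-D3(BJ)/def2-SVP moves the barrier, counted from the reactant at its lowest located minimum, by 0.5 kcal/mol, which counts as about the same, both in electronic energy in the gas phase. Set against B3LYP-D3(BJ)/def2-SVP, M06-2X/def2-TZVP//B3LYP-D3(BJ)/def2-SVP moves the barrier, counted from the reactant at its lowest located minimum, by 0.6 kcal/mol, which counts as about the same, both in electronic energy in the gas phase. Then the remaining two single points. Set against B3LYP-D3(BJ)/def2-SVP, ωB97M-V/def2-TZVP//B3LYP-D3(BJ)/def2-SVP raises the barrier, counted from the reactant at its lowest located minimum, by 3.0 kcal/mol, both in electronic energy in the gas phase. Set against B3LYP-D3(BJ)/def2-SVP, ωB97X-D/def2-SVP//B3LYP-D3(BJ)/def2-SVP raises the barrier, counted from the reactant at its lowest located minimum, by 7.7 kcal/mol, both in electronic energy in the gas phase.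

Now the barriers themselves, in the same order of levels. With the saddle point and the minima on both sides kept as optimised at B3LYP-D3(BJ)/def2-SVP, the barrier in electronic energy above the reactant at its lowest located minimum in the gas phase comes to 36.5 kcal/mol at B3LYP-D3(BJ)/def2-SVP, 36.2 kcal/mol at B3LYP/6-31G(d), 37.0 kcal/mol at M06-2X/6-311+G(d,p), 37.1 kcal/mol at M06-2X/def2-TZVP, 39.4 kcal/mol at ωB97M-V/def2-TZVP and 44.2 kcal/mol at ωB97X-D/def2-SVP.

Now the two sides of the drawn equation, the ketone against the pair of products. Between them the calculation has a reaction energy of 14.0 kcal/mol in electronic energy between the separate, relaxed molecules of the two sides at B3LYP-D3(BJ)/def2-SVP in the gas phase. Next comes a reaction energy of 9.8 kcal/mol in electronic energy between the separate, relaxed molecules of the two sides at B3LYP/6-31G(d)//B3LYP-D3(BJ)/def2-SVP in the gas phase. The shared functional then yields a reaction energy of 9.0 kcal/mol in electronic energy between the separate, relaxed molecules of the two sides at M06-2X/6-311+G(d,p)//B3LYP-D3(BJ)/def2-SVP in the gas phase. Its second basis set yields a reaction energy of 8.1 kcal/mol in electronic energy between the separate, relaxed molecules of the two sides at M06-2X/def2-TZVP//B3LYP-D3(BJ)/def2-SVP in the gas phase. Another single point brings a reaction energy of 10.0 kcal/mol in electronic energy between the separate, relaxed molecules of the two sides at ωB97M-V/def2-TZVP//B3LYP-D3(BJ)/def2-SVP in the gas phase. The remaining one brings a reaction energy of 17.7 kcal/mol in electronic energy between the separate, relaxed molecules of the two sides at ωB97X-D/def2-SVP//B3LYP-D3(BJ)/def2-SVP in the gas phase.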